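Notes to self on what "the barrier" means for this cycloaddition. Start from the drawings. The diene is `CS(=O)(=O)/[CH:6]=[CH:7]/[CH:8]=[CH2:1]`: a methylsulfonyl group sits on C6, and the chain runs C6, C7, C8, C1, with C1 as the free methylene end. The alkene is `NC(=O)[CH:9]=[CH2:3]`: the primary amide group sits on C9, and C3 is the methylene end. C1-C3 forms and C6-C9 forms. C8-C7 rises to a double bond. C1-C8, C7-C6 and C3-C9 each drop to a single bond. The product `CS(=O)(=O)[C@H:6]1[CH:7]=[CH:8][CH2:1][CH2:3][C@@H:9]1C(N)=O` is a cyclohexene with the sulfonyl carbon C6 next to the amide carbon C9. At the saddle point the reacting atoms make a ring of six atoms, the diene is s-cis and the approach is exo.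

What would one say without numbers? The forecaster reasoned that both substituents pull electron density from their own pi systems, so that neither partner would complement the other. It thought the frontier orbital gap would stay wide, and it expected the activation to exceed that of an unsubstituted diene and alkene. For the reaction energy the forecaster argued that trading two pi bonds for two sigma bonds should pay strongly. It expected repulsion between the neighbouring groups and the lost conjugation to trim that payoff below the parent system's.

Convention for everything below: barriers are counted from the separated molecules; unless something else is named they are given in electronic energy, in the gas phase, at ωB97M-V/def2-TZVP//B3LYP-D3(BJ)/def2-SVP. The starting number for the saddle point is a 12.7 kcal/mol barrier in electronic energy above the separated molecules at ωB97M-V/def2-TZVP//B3LYP-D3(BJ)/def2-SVP in the gas phase. On the activation side, the blind forecast of 24.0 kcal/mol for the barrier in electronic energy above the separated molecules at ωB97M-V/def2-TZVP//B3LYP-D3(BJ)/def2-SVP in the gas phase was 11.3 kcal/mol too high. The blind forecast of -37.0 kcal/mol for the reaction energy in electronic energy between the separate, relaxed molecules of the two sides at ωB97M-V/def2-TZVP//B3LYP-D3(BJ)/def2-SVP in the gas phase was 12.1 kcal/mol too high.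

Now the same saddle point, walked through the kinds of energy. Vibrations come in as the opening correction: going from electronic energy to electronic energy with zero-point energy at B3LYP-D3(BJ)/def2-SVP in the gas phase raises the barrier, counted from the separated molecules, by 2.7 kcal/mol. The thermal version is a 14.1 kcal/mol barrier in enthalpy above the separated molecules at ωB97M-V/def2-TZVP//B3LYP-D3(BJ)/def2-SVP in the gas phase. The next entry for two molecules becoming one is a 29.3 kcal/mol barrier in free energy (harmonic, 1 atm) above the separated molecules at ωB97M-V/def2-TZVP//B3LYP-D3(BJ)/def2-SVP in the gas phase. As a correction, going from electronic energy to free energy (harmonic, 1 atm) at B3LYP-D3(BJ)/def2-SVP in the gas phase raises the barrier, counted from the separated molecules, by 16.6 kcal/mol. Treating the soft vibrations differently yields a 30.0 kcal/mol barrier in free energy (low modes after Grimme, 1 atm) above the separated molecules at ωB97M-V/def2-TZVP//B3LYP-D3(BJ)/def2-SVP in the gas phase.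

The standard state of a free energy for dissolved species is a fixed reference concentration of one mole per litre for every species, in place of a fixed reference pressure. With that convention the harmonic value becomes a 27.4 kcal/mol barrier in free energy (harmonic, 1 M) above the separated molecules at ωB97M-V/def2-TZVP//B3LYP-D3(BJ)/def2-SVP in the gas phase. Both changes applied to the same saddle point leave a 28.1 kcal/mol barrier in free energy (low modes after Grimme, 1 M) above the separated molecules at ωB97M-V/def2-TZVP//B3LYP-D3(BJ)/def2-SVP in the gas phase.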